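`[SH-:5].COc1ccc(C[S@@+:9](C)[CH3:1])cc1`

What sits on the reacting atoms? C1 is a methyl carbon bonded to S9. S9 carries a formal positive charge, a second methyl group and a para-methoxybenzyl group. S5 is the sulfur of a hydrosulfide anion, with one hydrogen and a formal negative charge. As drawn, the step reads `[SH-:5].COc1ccc(C[S@@+:9](C)[CH3:1])cc1>>[SH:5][CH3:1].COc1ccc(C[S:9]C)cc1`.

As drawn, from left to right, this step is a bimolecular nucleophilic substitution at an onium salt by an anion.

One bond forms, S5-C1, and one breaks, C1-S9. What should such a step cost? The forecaster reasoned that a soft sulfur anion should attack an open methyl carbon readily. The forecaster argued that the departing sulfide should be an excellent leaving group because the charge on S9 would be discharged. The forecaster expected a downhill reaction because a strong sulfur-carbon bond should replace a weak bond to the charged sulfur and the loss of charge should help.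

A barrier needs a zero and a kind of energy before it means anything. The convention comes first: unless something else is named, barriers are counted from the separated molecules and given in electronic energy, in a conductor-like polarizable continuum model of acetonitrile, at ωB97M-V/def2-TZVP//B3LYP-D3(BJ)/ma-def2-SVP (with p functions on hydrogen); the geometries were optimised in that medium too.

How high, then, is the saddle point? The calculation gives a 17.1 kcal/mol barrier above the separated molecules, in electronic energy at ωB97M-V/def2-TZVP//B3LYP-D3(BJ)/ma-def2-SVP (with p functions on hydrogen) in a conductor-like polarizable continuum model of acetonitrile. On the height of this saddle point, the blind forecast of 10.0 kcal/mol for the barrier in electronic energy above the separated molecules at ωB97M-V/def2-TZVP//B3LYP-D3(BJ)/ma-def2-SVP (with p functions on hydrogen) in a conductor-like polarizable continuum model of acetonitrile proved 7.1 kcal/mol too low.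

Is bare electronic energy the right quantity to quote? The first correction is the zero-point energy. With it comes a 16.6 kcal/mol barrier above the separated molecules, in electronic energy with zero-point energy at ωB97M-V/def2-TZVP//B3LYP-D3(BJ)/ma-def2-SVP (with p functions on hydrogen) in a conductor-like polarizable continuum model of acetonitrile.

The next quantity needs a definition. The enthalpy of activation is the heat content of the saddle point minus that of the starting molecules, with thermal motion counted in beside the electronic and zero-point energy. For this step the enthalpy yields a 16.8 kcal/mol barrier above the separated molecules, in enthalpy at ωB97M-V/def2-TZVP//B3LYP-D3(BJ)/ma-def2-SVP (with p functions on hydrogen) in a conductor-like polarizable continuum model of acetonitrile.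

Free energy poses two further questions: how are the low modes treated, and which standard state applies? The harmonic treatment brings a 23.0 kcal/mol barrier above the separated molecules, in free energy (harmonic, 1 atm) at ωB97M-V/def2-TZVP//B3LYP-D3(BJ)/ma-def2-SVP (with p functions on hydrogen) in a conductor-like polarizable continuum model of acetonitrile. Low modes after Grimme bring a 24.6 kcal/mol barrier above the separated molecules, in free energy (low modes after Grimme, 1 atm) at ωB97M-V/def2-TZVP//B3LYP-D3(BJ)/ma-def2-SVP (with p functions on hydrogen) in a conductor-like polarizable continuum model of acetonitrile. Turning to the other standard state, the harmonic treatment has a 21.1 kcal/mol barrier above the separated molecules, in free energy (harmonic, 1 M) at ωB97M-V/def2-TZVP//B3LYP-D3(BJ)/ma-def2-SVP (with p functions on hydrogen) in a conductor-like polarizable continuum model of acetonitrile. The Grimme treatment there has a 22.7 kcal/mol barrier above the separated molecules, in free energy (low modes after Grimme, 1 M) at ωB97M-V/def2-TZVP//B3LYP-D3(BJ)/ma-def2-SVP (with p functions on hydrogen) in a conductor-like polarizable continuum model of acetonitrile.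

From where should the count start? So far the zero has been the separated molecules. The two partners also form a complex, and that minimum at the reactant end of the path is a second zero. In electronic energy the calculation reports a 23.4 kcal/mol barrier above the complex of the two partners, in electronic energy at ωB97M-V/def2-TZVP//B3LYP-D3(BJ)/ma-def2-SVP (with p functions on hydrogen) in a conductor-like polarizable continuum model of acetonitrile. Free energy offers a 22.7 kcal/mol barrier above the complex of the two partners, in free energy (harmonic, 1 M) at ωB97M-V/def2-TZVP//B3LYP-D3(BJ)/ma-def2-SVP (with p functions on hydrogen) in a conductor-like polarizable continuum model of acetonitrile.

How far apart do the two zeros lie? Counted from the complex of the two partners the barrier in electronic energy at B3LYP-D3(BJ)/ma-def2-SVP (with p functions on hydrogen) in a conductor-like polarizable continuum model of acetonitrile is 4.6 kcal/mol higher than counted from the separated molecules. One caution: in a basis of this size each partner borrows the other's basis functions once the two are close, which lowers the complex and the transition state by a few kcal/mol against the separated molecules (basis-set superposition).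

Where does the step lead? The path closes with a -16.8 kcal/mol reaction energy between the minima at the two ends of the path, in electronic energy at ωB97M-V/def2-TZVP//B3LYP-D3(BJ)/ma-def2-SVP (with p functions on hydrogen) in a conductor-like polarizable continuum model of acetonitrile. Beside it stands a -14.8 kcal/mol reaction energy between the minima at the two ends of the path, in electronic energy at B3LYP-D3(BJ)/ma-def2-SVP (with p functions on hydrogen) in a conductor-like polarizable continuum model of acetonitrile. The two sides show a -21.8 kcal/mol reaction energy between the separate, relaxed molecules of the two sides, in electronic energy at ωB97M-V/def2-TZVP//B3LYP-D3(BJ)/ma-def2-SVP (with p functions on hydrogen) in a conductor-like polarizable continuum model of acetonitrile. The blind forecast of -30.0 kcal/mol for the reaction energy in electronic energy between the separate, relaxed molecules of the two sides at ωB97M-V/def2-TZVP//B3LYP-D3(BJ)/ma-def2-SVP (with p functions on hydrogen) in a conductor-like polarizable continuum model of acetonitrile proved 8.2 kcal/mol too low.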